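Look at the groups that sit on or next to the reacting atoms in this step: `C[C:8](C)=[S+:5][O-:3].C[C:1]#[C:2]c1cccc(C#N)c1>>C[C:8]1(C)[S:5][O:3][C:1](C)=[C:2]1c1cccc(C#N)c1`. As drawn, from left to right, this step is a 1,3-dipolar cycloaddition of a sulfine (a thiocarbonyl oxide) to an alkyne.

What do you find at C8? Two methyl groups, and a double bond to S5. S5 carries a formal positive charge. O3 is bonded to S5 alone and carries a formal negative charge. Now the alkyne: what sits on its two triple-bonded carbons? C1 carries a methyl group. C2 carries a benzene ring, and that ring has a cyano group meta to C2. Neither alkyne carbon bears a hydrogen, and the two ends of the triple bond carry different groups.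

What stands on the other side of the arrow? One molecule, in which the two reactants are joined, with no formal charges drawn. It contains a five-membered ring made of three carbons, one sulfur and one oxygen. Which bonds are new? C8-C2 forms, joining the carbon with the two methyl groups to the carbon with the benzene ring. O3-C1 forms, joining the oxygen to the carbon with the methyl group. And which bonds are gone? No pair of atoms bonded in the reactants loses its link altogether. C8-S5 drops to a single bond, and C2-C1 drops to a double bond, which now lies in the ring.

Reaction energies are differences between the separate, relaxed molecules of the two sides; the comparison is of electronic energies in the gas phase; both levels are run on one set of geometries, from B3LYP-D3(BJ)/def2-SVP. At B3LYP/def2-SVP this step's reaction energy is -44.8 kcal/mol; at B3LYP-D3(BJ)/def2-SVP it is -56.0 kcal/mol; that is a shift of -11.2 kcal/mol. For this class (679 counted steps), shifts run from -10.6 kcal/mol to -6.5 kcal/mol in eight cases of ten, with a median of -8.7 kcal/mol; this step is among those counted and lies under that span. For a further step in this class, the estimate of the reaction energy at B3LYP-D3(BJ)/def2-SVP is the value at B3LYP/def2-SVP less 8.7 kcal/mol, usually to within 2.2 kcal/mol, as far as that span reaches from the median; what the margin covers is the shift's spread among the counted steps, not the error of either level. On this step: -44.8 kcal/mol less 8.7 kcal/mol gives -53.5 kcal/mol, against -56.0 kcal/mol at B3LYP-D3(BJ)/def2-SVP; the difference, 2.5 kcal/mol, is outside the margin.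

How often such an estimate holds was counted on some computed cases of the class; for further cases it may hold less often.

A basis as small as def2-SVP describes oxidised sulfur poorly. B3LYP-D3(BJ)/def2-SVP puts this step's reaction energy too low: on the same geometries ωB97M-V/def2-TZVP gives -47.0 kcal/mol.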